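`C[C:7]#[N+:9][S-:8].C[C:2](C)=[CH:5]c1ncco1>>C[C:7]1=[N:9][S:8][C@H:5](c2ncco2)[C:2]1(C)C`

`[CH:7]#[N+:9][S-:8].C[C:2](C)=[CH:5]c1ncco1>>C[C:2]1(C)[CH:7]=[N:9][S:8][C@@H:5]1c1ncco1`

Each of the two reactions drawn here, read from left to right, is a 1,3-dipolar cycloaddition of a nitrile sulfide to an alkene.

Same in both: the alkene partner, `C[C:2](C)=[CH:5]c1ncco1`. Its double bond runs between C2, which carries two methyl groups, and C5, which carries one hydrogen and an oxazole ring, attached through the ring carbon between oxygen and nitrogen. The nitrile sulfide has the same chain in both: C7 triple-bonded to N9, and N9 bonded to S8, with a formal plus on N9 and a formal minus on S8. Two bonds form: C7-C2 and S8-C5. No bond is drawn as breaking outright. C2-C5 drops to a single bond, and C7-N9 is drawn double in the product.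

The one change sits on C7, an atom that gains a bond: the methyl member has a methyl group there, `CC#[N+][S-]`, and the hydrogen member has a hydrogen, `C#[N+][S-]`.

Each product is a five-membered ring with one sulfur, one nitrogen and three carbons. Going round it: S8, N9, C7, C2, C5. C2 keeps its two methyl groups, C5 its hydrogen and oxazole ring, and C7 holds the varied group: `CC1=NS[C@H](c2ncco2)C1(C)C` for the methyl member, `CC1(C)C=NS[C@@H]1c1ncco1` for the hydrogen member.

The barriers are given in electronic energy, all of them at B3LYP-D3(BJ)/def2-SVP; at 1.0 kcal/mol or less a gap counts as too close to call; the geometries come from the gas phase for both media; for either member a barrier is the height above the separated molecules.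

In the gas phase the calculation gives 7.8 kcal/mol for the methyl member and 5.7 kcal/mol for the hydrogen member: the two lie 2.1 kcal/mol apart, and the hydrogen member has the lower barrier.

The methyl member's barrier stands at 11.6 kcal/mol and the hydrogen member's at 8.2 kcal/mol in a conductor-like polarizable continuum model of acetonitrile: the two lie 3.4 kcal/mol apart, and the hydrogen member has the lower barrier.

With the change of medium the methyl member's barrier moves by +3.8 kcal/mol and the hydrogen member's by +2.5 kcal/mol; taken as the hydrogen member's barrier less the methyl member's, the gap is -2.1 kcal/mol in the gas phase and -3.4 kcal/mol in the conductor-like model of acetonitrile, a move of 1.3 kcal/mol.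

Among 522 counted pairs that 364 reactions of the class form, a gap moves by 0.6 kcal/mol in the median where a barrier moves by 2.9 kcal/mol (sizes alone), and by 1.2 kcal/mol or less in eight pairs of ten; of the 284 pairs whose gap is called in the gas phase, the order in the conductor-like model of acetonitrile is the same in 235, the reverse in 1 and too close to call in 48; this pair is among those counted.

Should a further pair of this class come up, carry the gap over from the gas phase to the conductor-like model of acetonitrile unchanged and allow 1.2 kcal/mol, which covers eight cases of ten; the barriers themselves move at least twice as far: 2.9 kcal/mol in the median against 0.6 kcal/mol; the 1.2 kcal/mol comes from the spread of the gaps' moves and says nothing of the error of the continuum model.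

For this pair the gap's move is 1.3 kcal/mol: beyond the 1.2 kcal/mol that covers eight cases of ten; and the order stands: the lower barrier is the hydrogen member's in the gas phase and in the conductor-like model of acetonitrile.

How often such an estimate holds was counted on some computed cases of the class; for further cases it may hold less often.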